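Student: How high is the barrier for closing `C/[CH:7]=[CH:9]/O[CH:2]=[O:5]` to `CC1OC2OC12`, and how does the number depend on the level named with it?

Tutor: Start with the ring of four reacting atoms at the saddle point: C2, O5, C7 and C9. Here is the step with its labels: `C/[CH:7]=[CH:9]/O[CH:2]=[O:5]>>C[CH:7]1[O:5][CH:2]2O[CH:9]21`. In the reactant C7 and C9 share a double bond, C7 carries the methyl group, and C9 is tied through an oxygen atom to the formyl carbon C2, which is doubly bonded to O5. In the product every one of these four atoms has a new neighbour or a changed bond. C2-C9 forms and C7-O5 forms. C9-C7 drops to a single bond, and C2-O5 drops to a single bond. The bridging oxygen stays where it is, so the product is bicyclic as drawn, with C2 and C9 common to both of its rings.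

Now the bookkeeping. The saddle point and the minima on both sides of it were optimised at B3LYP-D3(BJ)/def2-SVP; each further level is a single point on those same structures. Two questions are open. How high is the climb from the reactant minimum to the saddle point? What does each of the other levels make of it? Before any energy, the convention: energies are given in electronic energy at B3LYP-D3(BJ)/def2-SVP in the gas phase, unless something else is named, and a barrier is counted from the minimum at the reactant end of the path.

For the climb itself, keeping the structures of the saddle point and of the minima on both sides as B3LYP-D3(BJ)/def2-SVP gave them, the barrier in electronic energy above the minimum at the reactant end of the path in the gas phase is 83.1 kcal/mol at B3LYP-D3(BJ)/def2-SVP, 81.8 kcal/mol at M06-2X/def2-TZVP and 79.4 kcal/mol at ωB97M-V/def2-TZVP.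

The reaction energies come next, level by level. The geometry's own level yields a reaction energy in electronic energy between the minima at the two ends of the path at B3LYP-D3(BJ)/def2-SVP in the gas phase that comes to 45.4 kcal/mol. The second level in the series has a reaction energy in electronic energy between the minima at the two ends of the path at M06-2X/def2-TZVP//B3LYP-D3(BJ)/def2-SVP in the gas phase that comes to 38.0 kcal/mol. The third has a reaction energy in electronic energy between the minima at the two ends of the path at ωB97M-V/def2-TZVP//B3LYP-D3(BJ)/def2-SVP in the gas phase that comes to 38.0 kcal/mol.

What remains is the distance of each single-point barrier from the one at the geometry's own level, in the same order of levels. For the second level, in electronic energy in the gas phase, the change from B3LYP-D3(BJ)/def2-SVP to M06-2X/def2-TZVP//B3LYP-D3(BJ)/def2-SVP lowers the barrier, counted from the minimum at the reactant end of the path, by 1.3 kcal/mol. For the third level, in electronic energy in the gas phase, the change from B3LYP-D3(BJ)/def2-SVP to ωB97M-V/def2-TZVP//B3LYP-D3(BJ)/def2-SVP lowers the barrier, counted from the minimum at the reactant end of the path, by 3.7 kcal/mol.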